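Student: Which bonds change in this step, and how far does its barrier depend on the calculation behind it?

Tutor: Start with the groups that sit on or next to the reacting atoms, in the reaction as drawn: `C/[N:3]=[C:7](\C)[CH-:1][N+:6]#[C:2]c1ccccc1F>>C[n:3]1[c:7](C)[cH:1][n:6][c:2]1-c1ccccc1F`. The step drawn here, read from left to right, is a ring closure of a C-imidoyl nitrile ylide to an imidazole.

The left-hand molecule is an open chain that runs N3, C7, C1, N6, C2. At one end, N3 carries a methyl group and is joined to C7 by a double bond. C7 carries a second methyl group and is joined to C1 by a single bond. C1 bears one hydrogen and the formal negative charge. N6 bears the formal positive charge and has no substituent of its own; a triple bond joins it to C2. At the other end, C2 carries a phenyl ring with a fluorine atom at the ortho position. So each end of the chain holds one substituent, a methyl group on N3 and the fluorophenyl ring on C2.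

One bond forms, C2-N3, and no bond breaks. The other changes are changes of bond order. C7-N3 drops to a single bond. C1-C7 rises to a double bond. C2-N6 goes from the triple bond drawn to a double bond.

What is new in the product is a five-membered ring, closed by C2-N3, and the formal charges are gone. N3 now has three carbon neighbours: its methyl carbon, C7 and C2. C2 now has two ring nitrogens beside the fluorophenyl ring.

On geometries from B3LYP-D3(BJ)/def2-SVP throughout: electronic energies in the gas phase, with barriers from the reactant at its lowest located minimum. -0.5 kcal/mol: by so much this step's barrier moves from B3LYP/def2-SVP, 2.3 kcal/mol, to B3LYP-D3(BJ)/def2-SVP, 1.8 kcal/mol. The class's own record, 40 steps computed alike: a median move of -0.9 kcal/mol, eight of ten from -1.3 kcal/mol to 0.0 kcal/mol: this step lies inside that span. The barrier at B3LYP/def2-SVP with the class's median added came within 0.9 kcal/mol of the barrier at B3LYP-D3(BJ)/def2-SVP in eight of ten or more of these steps: allow for as much on a next step of the class. For this step the sum is 1.4 kcal/mol and the barrier at B3LYP-D3(BJ)/def2-SVP 1.8 kcal/mol: 0.4 kcal/mol apart, within the allowance; taken as it is, the barrier at B3LYP/def2-SVP misses that at B3LYP-D3(BJ)/def2-SVP by 0.5 kcal/mol; this step is one of the 40 steps counted.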